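Which bonds change in the step `COc1cccc([C:5]2=[CH:9][CH2:3][C:2](=[O:8])[C@H:7]2C)c1>>COc1cccc(/[C:5]([CH:9]=[CH2:3])=[CH:7]/C)c1.[C-:2]#[O+:8]`, and how high is its barrier?

C3-C2 and C7-C2 break, and these are the two bonds lost outright; no bond forms between atoms that stand apart in the reactant. Every other change is one of bond order. C3-C9 rises to a double bond, C5-C7 rises to a double bond, and C9-C5 drops to a single bond. C2-O8 is drawn double in the ketone and triple in `[C-]#[O+]`.

The structures show where these changes happen. The reactant `COc1cccc([C:5]2=[CH:9][CH2:3][C:2](=[O:8])[C@H:7]2C)c1` has a five-membered ring of C5, C9, C3, C2 and C7. C2 is the ketone carbon and carries O8. Its two ring neighbours are C3, a methylene carbon, and C7, a stereocentre with a methyl group and one hydrogen. C5 carries a phenyl ring with a methoxy group meta to C5, and C5 is doubly bonded to C9.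

Breaking both ring bonds at C2 releases C2 and O8 as carbon monoxide. The four remaining ring atoms stay joined as the open chain C3, C9, C5, C7. The product `COc1cccc(/[C:5]([CH:9]=[CH2:3])=[CH:7]/C)c1` is a diene with its double bonds at C3-C9 and C5-C7, joined by the single bond C9-C5. The methoxyphenyl group stands on C5 and the methyl group on C7, which in the diene is a doubly bonded carbon and no stereocentre. No hydrogen changes its atom, and no bond of the methoxyphenyl group changes.

That leaves the height of the barrier.

Energies are electronic, at B3LYP-D3(BJ)/def2-SVP; the barrier is counted from the minimum at the reactant end of the path; each number in a solvent rests on single points at the gas-phase geometries and is set against the gas phase; 0.5 kcal/mol or less counts as about the same.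

For this loss of C2 and O8 from the ring, the calculation gives a barrier of 57.9 kcal/mol in the gas phase.

The saddle point in question connects the ring ketone with the diene and carbon monoxide.

In acetonitrile the conductor-like model raises the barrier by 1.9 kcal/mol and SMD raises it by 3.1 kcal/mol.

In toluene the conductor-like model raises the barrier by 1.1 kcal/mol and SMD raises it by 2.3 kcal/mol.

Acetonitrile leaves the barrier 0.8 kcal/mol above where toluene leaves it, both in the conductor-like model.

Charges are IAO charges.

The labelled atoms are the five ring atoms C2, C3, C5, C7 and C9 and the carbonyl oxygen O8 as drawn: at them C3-C2 and C7-C2 break, C3-C9 rises to a double bond, C5-C7 rises to a double bond, C9-C5 drops to a single bond, and C2-O8 goes from the double bond of the ketone to the triple bond of carbon monoxide.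

At the transition state the labelled atoms bear 0.41 e less charge, signs aside, than at the reactant end of the path.

Of every 100 steps computed alike whose labelled atoms bear over 0.10 e less charge, signs aside, at the transition state, acetonitrile in the conductor-like model lowers the barrier in 31, leaves it about the same in 36 and raises it in 33: this step is one of the 33 with the higher barrier; in SMD acetonitrile raises this step's barrier.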